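The step as drawn is `C[C@@:5](C=O)([CH3:8])[N+:7](C)(C)[O-:2]>>C[C:5](C=O)=[CH2:8].C[N:7](C)[OH:2]`, with an aldehyde group on C5 and two methyl groups on N7.

The step drawn here, read from left to right, is a Cope elimination.

What kind of molecule stands on the left? The reactant `C[C:5]([CH3:8])(C=O)[N+:7](C)(C)[O-:2]` is an amine oxide: N7 carries a formal positive charge and O2, bonded to it, a formal negative charge. C8 is a methyl carbon on C5, and H8 is one of its three hydrogens.

Which bonds are gone on the product side? C5-N7 breaks, and this parts the reactant into two molecules. H8-C8 breaks as well.

Which bonds are new? H8-O2 forms, and C8-C5 rises to a double bond.

Which molecules stand on the right? The carbon skeleton ends as `C=C(C)C=O`, an unsaturated aldehyde with its carbon-carbon double bond next to the aldehyde group. The other product, `C[N:7](C)[OH:2]`, is a hydroxylamine, in which N7 and O2 carry no formal charge.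

Throughout this class one molecule becomes two; for both reaction energies the reactant side's energy is taken off the product side's: a difference between the separate, relaxed molecules of the two sides; everything here is at B3LYP-D3(BJ)/def2-SVP in the gas phase, the geometries and harmonic frequencies too.

A correction of -3.1 kcal/mol leads from this step's reaction energy of 0.7 kcal/mol in electronic energy to -2.4 kcal/mol with zero-point energy.

Zero-point energy is what vibrations hold even at absolute zero; one molecule ends as two, so some vibrations have turned into free motion, and the product side holds less zero-point energy.

Class aside, over 8,144 computed steps in which one molecule becomes two, none larger than 24 non-hydrogen atoms, around a median of -3.8 kcal/mol, four in five of the corrections lie from -5.0 kcal/mol to -2.4 kcal/mol; for any such step of a class not counted here: take 3.8 kcal/mol off its electronic reaction energy; margin 1.4 kcal/mol.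

Within the class, over 66 counted steps, the correction has its median at -4.0 kcal/mol; -4.3 kcal/mol to -3.6 kcal/mol holds four of five; the step told here stands over that range.

The finer rule puts the reaction energy with zero-point energy of a further step of the class at its electronic reaction energy less 4.0 kcal/mol, margin 0.4 kcal/mol, as far as that range reaches from the median; a margin here is on the correction alone, not on the reaction energy's own accuracy.

Here the rule by the count of molecules yields -3.1 kcal/mol and the calculation -2.4 kcal/mol: a gap of 0.7 kcal/mol, inside that rule's margin of 1.4 kcal/mol.

The class's rule yields 0.7 kcal/mol less 4.0 kcal/mol, that is -3.3 kcal/mol, and leaves 0.9 kcal/mol to the computed -2.4 kcal/mol: outside the class's margin of 0.4 kcal/mol; the nearer estimate is the coarser one.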